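Start with the drawing, and take a good look at `C[C@@:4]1([N+](=O)[O-])[CH2:3][CH:9]=[N:2]1`. The molecule is a ring of four atoms. C4 carries a methyl group and a nitro group, and its neighbours in the ring are the methylene carbon C3 and the nitrogen N2. C9 bears one hydrogen and is double-bonded to N2.

Now put the two sides next to each other: `C[C@@:4]1([N+](=O)[O-])[CH2:3][CH:9]=[N:2]1>>C/[C:4]([N+](=O)[O-])=[N:2]/[CH:9]=[CH2:3]`. The step drawn here, read from left to right, is a four-electron ring opening of a 1-azetine.

What has to happen to the bonds? Compare the two sides and you can tell. C3-C4 breaks, and that is the one bond drawn as lost. C3-C9 rises to a double bond, N2-C4 rises to a double bond, and C9-N2 drops to a single bond. On the right you have an open chain, and C4 still holds its methyl and nitro groups.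

That leaves you with some open questions. How stretched is C3-C4 at the transition state? How far has it gone by then? Does charge shift between its two carbons? And how high is the barrier?

Take the geometry. The optimised structures have C3-C4 at 1.56 Å at the reactant end of the path and C3-C4 at 2.14 Å at the transition state.

For what comes next, the bond orders are of Wiberg's kind, in the IAO basis and the charges are IAO charges, at B3LYP-D3(BJ)/def2-SVP. How far has the breaking bond come? C3-C4 has made 50% of its change in bond order at the transition state. And the bonds around the ring? The saddle point has a bond order of 1.34 for C3-C9, a bond order of 1.35 for N2-C4 and a bond order of 1.54 for C9-N2.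

Now the charge question. C3 is the methylene end, and the calculation has a charge of -0.29 e on C3 at the reactant end of the path and a charge of -0.32 e on C3 at the transition state. C4 is the end with the nitro group, with a charge of 0.20 e on C4 at the reactant end of the path and a charge of 0.21 e on C4 at the transition state.

Where on the path are you at this point? The transition state is central, and along the path the bonds change in one stage.

Now for the energies: the level is ωB97M-V/def2-TZVP//B3LYP-D3(BJ)/def2-SVP in the gas phase, the energies are given in free energy (low modes after Grimme, 1 atm) and a barrier is counted from the minimum at the reactant end of the path, unless something else is named. The climb comes out as a barrier of 34.8 kcal/mol above the minimum at the reactant end of the path, in free energy (low modes after Grimme, 1 atm) at ωB97M-V/def2-TZVP//B3LYP-D3(BJ)/def2-SVP in the gas phase. And where does the step end? The open chain stands at a reaction energy of -3.1 kcal/mol between the minima at the two ends of the path, in free energy (low modes after Grimme, 1 atm) at ωB97M-V/def2-TZVP//B3LYP-D3(BJ)/def2-SVP in the gas phase.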